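Take the starting structure, `Clc1ccccc1[C@H:1]1[CH:4]=[CH:8][CH2:5]1`, and read it with me. It is a four-membered carbon ring holding one double bond. What sits on the reacting atoms? C1 is a saturated ring carbon that carries one hydrogen and an aryl ring, and that aryl ring has a chlorine ortho to its point of attachment. C5, the other saturated ring carbon, carries two hydrogens and nothing else. C4 and C8 are the two alkene carbons, each with one hydrogen; C4 is joined to C1, and C8 is joined to C5.

Which bonds have to change? The ring opens at C1-C5: that bond breaks. C1-C4 rises to a double bond, C8-C5 rises to a double bond, and C4-C8 drops to a single bond. You get the same list of bonds whichever way the ring opens. Where, then, is the fork? Look at the two reactions. The Z-alkene path is `Clc1ccccc1[C@H:1]1[CH:4]=[CH:8][CH2:5]1>>Clc1ccccc1/[CH:1]=[CH:4]\[CH:8]=[CH2:5]`, and the E-alkene path is `Clc1ccccc1[C@H:1]1[CH:4]=[CH:8][CH2:5]1>>Clc1ccccc1/[CH:1]=[CH:4]/[CH:8]=[CH2:5]`. The products differ in one thing: the aryl ring and the rest of the chain stand on the same side of the new C1-C4 double bond in the Z-alkene and on opposite sides in the E-alkene. C5 ends up as a methylene end and offers no such choice.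

What would you predict from the drawing alone? Let us hear a blind forecast. The forecaster reasoned that everything would depend on how the aryl group on C1 swings: outward for the E-alkene, inward for the Z-alkene. An inward swing should bring the aryl ring close to a hydrogen on C5, and the ortho chlorine should add to that penalty. The forecaster thought that an aryl group would act as a mild pi donor and that a donor should prefer to rotate outward. An inward turn would push its filled orbitals toward the breaking sigma bond. The forecaster argued that both effects would point the same way. The forecaster expected that the E-alkene path would have the lower barrier, and it guessed a size for the gap between the two.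

Barriers are counted from the reactant at its lowest located minimum; unless something else is named they are given in electronic energy, in the gas phase, at ωB97M-V/def2-TZVP//B3LYP-D3(BJ)/def2-SVP. Start with the order of the two paths. The blind forecast that the E-alkene path would have the lower barrier holds: the barrier in electronic energy above the reactant at its lowest located minimum at ωB97M-V/def2-TZVP//B3LYP-D3(BJ)/def2-SVP in the gas phase on the E-alkene path, 32.1 kcal/mol, is lower than that on the Z-alkene path, 39.2 kcal/mol. How far apart do the two barriers lie? The barrier in electronic energy above the reactant at its lowest located minimum at ωB97M-V/def2-TZVP//B3LYP-D3(BJ)/def2-SVP in the gas phase of the Z-alkene path lies 7.1 kcal/mol above that of the E-alkene path. The E-alkene path is favoured over the Z-alkene path, of the paths computed. As for the size of that gap, the blind forecast of 5.5 kcal/mol for the gap by which the E-alkene path would lie below the other, both barriers taken in electronic energy above the reactant at its lowest located minimum at ωB97M-V/def2-TZVP//B3LYP-D3(BJ)/def2-SVP in the gas phase, came out 1.6 kcal/mol too small, which counts as a hit.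

Now go to the saddle points themselves, and fix one convention: charges are IAO charges and bond orders are Wiberg bond orders in the IAO basis, at B3LYP-D3(BJ)/def2-SVP. Where along each path does the saddle point stand? The transition state is central in both paths. And the atoms at the two ends of the breaking bond? The two paths are about the same in the charge on C1 and the charge on C5, all at the transition state. What about the distance across that bond? C1-C5 at the Z-alkene transition state, 2.19 Å, is longer than that bond at the E-alkene transition state, 2.15 Å.

Next, set the two products beside each other. The reaction energy in electronic energy between the separate, relaxed molecules of the two sides at ωB97M-V/def2-TZVP//B3LYP-D3(BJ)/def2-SVP in the gas phase on the E-alkene path, -10.3 kcal/mol, is lower than that on the Z-alkene path, -9.1 kcal/mol. One more pair of barriers remains for you to put beside the first pair. The barrier in electronic energy above the reactant at its lowest located minimum at B3LYP-D3(BJ)/def2-SVP in the gas phase on the Z-alkene path, 35.3 kcal/mol, is higher than that on the E-alkene path, 28.0 kcal/mol.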